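I start with the drawing. `c1(c(nc(cn1)Cl)OC[C:7]#[CH:1])NS(=O)(=O)c1c(c(Cl)ccc1)Cl.C1CCCCC1[N:3]=[N+:8]=[N-:9]>>c1(OC[c:7]2[n:9][n:8][n:3](C3CCCCC3)[cH:1]2)nc(cnc1NS(c1c(Cl)c(Cl)ccc1)(=O)=O)Cl`

C1 is the terminal alkyne carbon and carries one hydrogen. C7 is the other alkyne carbon and carries a methylene group. That methylene goes through an oxygen to a ring with two ring nitrogens and a chlorine. The same ring bears a sulfonamide nitrogen, and its sulfur carries a dichlorophenyl ring. Now the other molecule. N3 carries the cyclohexyl group. N8 is the middle azide nitrogen, with a formal plus charge. N9 is the terminal nitrogen, with a formal minus charge and no substituent.

Next, the bonds. In the product, C1-N3 is a new bond. C7-N9 is a new bond as well. C1, C7, N3, N8 and N9 all sit in one ring there. In the reactants, C1-C7 is drawn as a triple bond, and N3-N8 and N8-N9 are both drawn as double bonds.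

As drawn, the step is a cycloaddition of an azide to a terminal alkyne that gives the 1,4-triazole.

I write down what is open. Do C1-N3 and C7-N9 have the same length at the saddle point? Do they carry the same bond order? What remains of the triple bond and of the azide's two nitrogen-nitrogen bonds? Which partner gives up charge? How large is the barrier? Both energies and geometries are those of a neural network potential named OrbMol v2. The potential mimics ωB97M-V/def2-TZVPD. A small network trained on related steps at the potential's target DFT level corrected geometries and energies alike.

Lengths come first. C1-N3 at the transition state, 2.10 Å, is shorter than C7-N9, 2.18 Å. Beside those distances I set C1-N3 at 1.35 Å at the path's product end and C7-N9 at 1.35 Å at the path's product end.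

Now I turn to bond orders. GFN2-xTB yielded charges and Wiberg bond orders. The new bonds show C1-N3 with a bond order of 0.27 at the saddle point and C7-N9 with a bond order of 0.25. The alkyne unit shows C1-C7 with a bond order of 2.59. The azide unit shows N3-N8 with a bond order of 1.48 and N8-N9 with a bond order of 2.10.

That leaves the question of charge. Which molecule gives, and which takes? The cyclohexyl azide has given up electron density at the transition state, and the substrate has taken up electron density at the transition state.

Now I need the height of this step.

The measure is gas-phase electronic energy, from the separated molecules. The calculation shows an activation barrier of 17.7 kcal/mol. The barrier belongs to one starting conformer.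

One question remains: where does the step finish? Its product side lies at a -78.0 kcal/mol reaction energy, between the isolated, relaxed molecules of both sides.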